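The step drawn is `o1c2C(c3c(cccc3)C(c2c2c3ccccc3c(OC[CH:8]=[CH2:1])[c:6]c21)=O)=O>>c12c3C(c4ccccc4C(c3oc2[c:6]2c(c3c1cccc3)OC[C@H:8]2[CH2:1])=O)=O`. C6 is a ring carbon with an unpaired electron and no hydrogen, and it sits right next to the ring carbon that carries the allyloxy group. Across the ether oxygen and one methylene stands C8, the inner alkene carbon of that allyl group, and C1 is its terminal methylene. One new bond has to appear: C8-C6 forms. C1-C8 falls to a single bond, and in the product C1 carries the unpaired electron outside the new ring. As drawn, the step is a closure of a five-membered ring by an aryl radical at an allyl group.

The forecaster reasoned that an aryl radical should react readily because its unpaired electron should sit in an in-plane orbital. Swapping a weak alkene pi bond for a strong sigma bond should release plenty of energy, so the transition state should come early. The forecaster expected the short tether to add a small cost for turning the allyl group. It reasoned that the forming bond would be long and slightly compressed by the tether.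

Now the transition state. The optimised structure there has C8-C6 at 2.33 Å at the saddle point, set beside C8-C6 of length 1.52 Å in the path's last minimum. The blind guess of 2.30 Å for C8-C6 at the saddle point turned out 0.03 Å too short. The alkene carbons show C1-C8 measuring 1.32 Å at the reactant end, then a C1-C8 distance of 1.34 Å in the transition structure, then a C1-C8 distance of 1.49 Å at the path's end.

How high is the climb? The measure is gas-phase electronic energy, from the minimum on the reactant side. The source of both energies and geometries is OrbMol v2 (a neural network potential). The step has a 3.5 kcal/mol barrier. As for that height, the blind forecast of 5.0 kcal/mol for the barrier lay 1.5 kcal/mol too high. On the product side stands a reaction energy of -34.1 kcal/mol, between the minima at either end. The path was followed from a single initial conformer. The potential was built to copy ωB97M-V in def2-TZVPD.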